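`F[C:2](=[CH2:3])[CH:5]=[O:8].C1[CH:9]=[CH:7]1`

On seeing the two structures, the forecaster pictured a cycloaddition in which one molecule lends a chain of four atoms and the other lends its ring double bond. The forecaster reasoned that the fluorinated aldehyde would be the electron-poor component. It reasoned that the carbonyl group and the fluorine on C2 should pull its empty orbital down. The small-ring alkene was thought to be an eager, electron-rich counterpart, and the forecaster argued that the new sigma bonds would release what is stored in its double bond. The forecaster inferred that the barrier should be low for a reaction of this kind. The forecaster assumed a large driving force, and it reasoned that the transition state would therefore come early, with both new contacts still long. For the two contacts the forecaster expected unequal lengths. It reasoned that C3 should carry the largest coefficient of the empty orbital, so the carbon-carbon contact was expected to be the shorter one. The forecaster judged the oxygen end to be the weaker bonding partner, and it expected the carbon-oxygen contact to stay the longer one.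

The drawn structures fix the frame for what comes next. In the reaction `F[C:2](=[CH2:3])[CH:5]=[O:8].C1[CH:9]=[CH:7]1>>F[C:2]1=[CH:5][O:8][C@@H:7]2C[C@@H:9]2[CH2:3]1`, partner A is `[CH2:3]=[C:2](F)[CH:5]=[O:8]`, which bears C2, C3, C5 and O8, and partner B is `[CH:7]1=[CH:9]C1`, which bears C7 and C9. Two bonds form, C3-C9 and O8-C7. In the product `F[C:2]1=[CH:5][O:8][C@@H:7]2C[C@@H:9]2[CH2:3]1` a six-membered ring containing oxygen shares the C9-C7 edge with the retained three-membered ring. C3-C2 drops to a single bond, C2-C5 rises to a double bond, C5-O8 drops to a single bond, and C9-C7 drops to a single bond. At the saddle point the reacting atoms form a ring of six atoms in the exo arrangement, and the path runs in one stage.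

The geometry of that saddle point is the first question. The optimised structure has a C3-C9 distance of 2.14 Å at the transition state. On this carbon-carbon contact, the forecast of 2.18 Å for C3-C9 came out 0.04 Å too long, which counts as a hit. The same bond ends at a C3-C9 distance of 1.52 Å at the product end of the path. The other new contact shows an O8-C7 distance of 2.25 Å at the transition state. The forecast of 2.48 Å for O8-C7 came out 0.23 Å too long. For reference, the finished bond has an O8-C7 distance of 1.40 Å at the product end of the path.

How far has the bonding itself come at these distances? A convention is needed here: by bond order is meant the Wiberg bond order in the IAO basis, by charge the IAO charge, at B3LYP-D3(BJ)/def2-SVP. In these terms, C3-C9 has made 36% of its change in bond order at the transition state, and O8-C7 has made 22% of its change in bond order. The calculation also finds that the two forming bonds have made 29% of their change in bond order on average, and it assigns a synchronicity of 0.76 at the transition state. The four bonds of the old framework stand at a bond order of 1.48 for C3-C2 at the transition state, a bond order of 1.22 for C2-C5 and a bond order of 1.63 for C5-O8, with a bond order of 1.54 for C9-C7. As to the place of the saddle point on the path, the blind forecast that the transition state would be early holds: the transition state is early. Electron density moves between the molecules as well: partner A has taken up 0.10 e of charge at the transition state.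

The energies come next, and their convention is stated once: what follows is enthalpy at ωB97M-V/def2-TZVP on geometries from B3LYP-D3(BJ)/def2-SVP in the gas phase wherever nothing else is named, with each barrier counted from the separated molecules. The whole reaction has a reaction energy in enthalpy between the separate, relaxed molecules of the two sides at ωB97M-V/def2-TZVP//B3LYP-D3(BJ)/def2-SVP in the gas phase that comes to -49.8 kcal/mol. The cost of reaching the saddle point can be split into the bending of each molecule and the contact between them: the 11.1 kcal/mol of electronic energy to distort partner A, the 7.6 kcal/mol of electronic energy to distort partner B and the electronic interaction energy of -8.6 kcal/mol between them add up to the barrier of 10.1 kcal/mol in electronic energy above the separated molecules at B3LYP-D3(BJ)/def2-SVP in the gas phase. A continuum of acetonitrile was also tried, and going from the gas phase to the SMD (solvation model based on density) continuum model of acetonitrile at B3LYP-D3(BJ)/def2-SVP, in electronic energy, moves the barrier, counted from the separated molecules, by 0.9 kcal/mol, which counts as about the same. The height of the saddle point itself comes out as a barrier of 17.7 kcal/mol in enthalpy above the separated molecules at ωB97M-V/def2-TZVP//B3LYP-D3(BJ)/def2-SVP in the gas phase. Against that value, the blind forecast of 14.0 kcal/mol for the barrier in enthalpy above the separated molecules at ωB97M-V/def2-TZVP//B3LYP-D3(BJ)/def2-SVP in the gas phase came out 3.7 kcal/mol too low.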